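Student: In `C[C:1](C)([CH:9]=O)[C@@H:7](N)[CH:2]=O`, which bonds have to change to give `CC(C)=CN` and `O=CC=O`, and how high does the saddle point stand?

Look at what sits on the reacting atoms as drawn. C1 is a quaternary carbon with two methyl groups, the formyl carbon C9 and the neighbouring carbon C7. C7 bears an amino group, a hydrogen and the second formyl carbon, C2. The two formyl groups therefore stand on adjacent carbons. In the products they are joined to each other. C9-C2 forms. C1-C9 breaks, and C7-C2 breaks. What remains of the skeleton keeps the two methyl groups and the amino group, and C1-C7 rises to a double bond. The four reacting atoms C1, C7, C2 and C9 make up a ring of four atoms at the transition state.

What would one say from the structures alone? The forecaster reasoned that a four-centre fragmentation of this kind should be electronically unfavourable and should cost a great deal of energy. It expected the two breaking bonds to be unequally stretched at the saddle point. The forecaster argued that C1-C9 would be the weaker bond because it hangs on a quaternary carbon. It thought that a tertiary centre at C1 could tolerate radical or cationic character. The forecaster pictured C9 attacking the electrophilic formyl carbon C2 as C1-C9 loosened. It thought that the amino group would weaken C7-C2 too, but it expected C1-C9 to be the further advanced and the more stretched of the two.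

The RGD1 data set reports no path followed from this saddle point at a DFT level; it assigned the saddle point to this reaction with a trained classifier. The saddle point and the energies are the set's: electronic energies at B3LYP-D3/TZVP in the gas phase, each side as the set optimised it, each molecule on its own. Ours, at B3LYP-D3(BJ)/def2-SVP on the set's geometries, are the bond orders (Wiberg, IAO basis) and the IAO charges.

Now the geometry of the four-membered ring. The optimised saddle point shows lengths of 1.82 Å for C9-C2 and 1.59 Å for C1-C9 and 2.32 Å for C7-C2 at the transition state. For the bond at the quaternary carbon, the forecast of 2.50 Å for C1-C9 is 0.91 Å longer than the calculated value. The forecast of 1.90 Å for C7-C2 is 0.42 Å shorter than the calculated value.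

How far has each bond come? In shares of the bond-order change, C1-C9 has made 14% of its change in bond order, and C7-C2 has made 80% of its change in bond order. Concerning the two breaking bonds, the blind forecast that C1-C9 would be further along than C7-C2 at the transition state does not hold: at the transition state, C7-C2 is further along than C1-C9. As for the new bond between the formyl carbons, C9-C2 has made 58% of its change in bond order at the transition state. The ring as a whole has a synchronicity of 0.64 at the transition state, and the transition state is central.

Only now the energies. The calculation finds a barrier above the reactant that comes to 54.6 kcal/mol. On this height, the blind forecast of 90.0 kcal/mol for the barrier lies 35.4 kcal/mol over the calculated value. Setting the two sides against each other yields a 23.5 kcal/mol reaction energy. For the way back, joining the two products again, there is a 31.0 kcal/mol reverse barrier above the separate products.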